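Read the structures first: `COC(=O)Oc1ccc[n:3]c1.C[C:1](=[O:8])[O:6][OH:7]>>COC(=O)Oc1ccc[n+:3]([O-:7])c1.C[C:1]([OH:8])=[O:6]`. The pyridine is a six-membered ring with one nitrogen. That nitrogen, N3, bears neither a substituent nor a hydrogen, and its two ring neighbours are carbons with one hydrogen each. The only substituent on the ring is an oxygen that links it to a carbonate group with a methyl end, and this oxygen stands on a carbon next to one of those two neighbours. In the partner, C1 bears a methyl group, a double bond to O8 and a single bond to O6. O6 is joined to O7, and O7 carries H7.

As drawn, from left to right, this step is an oxidation of a pyridine at nitrogen to its N-oxide by a peracid.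

Which bonds have to change between the two sides? N3-O7 forms and H7-O8 forms, while O7-H7 breaks and O7-O6 breaks. In the drawn product, C1-O8 drops to a single bond and O6-C1 rises to a double bond. N3 ends with a formal positive charge and O7 with a formal negative one.

Where do the structures of the calculation come from? The saddle point and the minima on both sides were optimised at B3LYP-D3(BJ)/def2-SVP in gas phase. Every other level here is a single-point energy on those structures. Two questions remain open: what does each of these levels do to the barrier, and how high is the barrier at each? As a convention, energies are given in electronic energy at B3LYP-D3(BJ)/def2-SVP in the gas phase, unless something else is named, and a barrier is counted from the separated molecules.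

What does each level do? Take the levels one functional name after another, beginning with the one that shares part of its name with the geometry's own level. Set against B3LYP-D3(BJ)/def2-SVP, B3LYP/6-31G(d)//B3LYP-D3(BJ)/def2-SVP raises the barrier, counted from the separated molecules, by 2.6 kcal/mol, both in electronic energy in the gas phase. The next level keeps the basis set of the geometry's own level under another functional name. Set against B3LYP-D3(BJ)/def2-SVP, ωB97X-D/def2-SVP//B3LYP-D3(BJ)/def2-SVP raises the barrier, counted from the separated molecules, by 8.4 kcal/mol, both in electronic energy in the gas phase. The last differs in both names. Set against B3LYP-D3(BJ)/def2-SVP, M06-2X/def2-TZVP//B3LYP-D3(BJ)/def2-SVP raises the barrier, counted from the separated molecules, by 14.0 kcal/mol, both in electronic energy in the gas phase.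

How high is the barrier itself? The optimised saddle point carries a 13.5 kcal/mol barrier at B3LYP-D3(BJ)/def2-SVP in the gas phase, in electronic energy, above the separated molecules. In the order of the shifts, the calculation next has a 16.1 kcal/mol barrier at B3LYP/6-31G(d)//B3LYP-D3(BJ)/def2-SVP in the gas phase, in electronic energy, above the separated molecules. Then comes a 21.9 kcal/mol barrier at ωB97X-D/def2-SVP//B3LYP-D3(BJ)/def2-SVP in the gas phase, in electronic energy, above the separated molecules. The last entry is a 27.5 kcal/mol barrier at M06-2X/def2-TZVP//B3LYP-D3(BJ)/def2-SVP in the gas phase, in electronic energy, above the separated molecules.

And what separates the two ends of the step, the pyridine and peracid on one side, the N-oxide and acid on the other? For the geometry's own level the computed value is a -24.6 kcal/mol reaction energy at B3LYP-D3(BJ)/def2-SVP in the gas phase, in electronic energy, between the separate, relaxed molecules of the two sides. The next entry is a -21.1 kcal/mol reaction energy at B3LYP/6-31G(d)//B3LYP-D3(BJ)/def2-SVP in the gas phase, in electronic energy, between the separate, relaxed molecules of the two sides. Then comes a -24.8 kcal/mol reaction energy at ωB97X-D/def2-SVP//B3LYP-D3(BJ)/def2-SVP in the gas phase, in electronic energy, between the separate, relaxed molecules of the two sides. The last entry is a -22.2 kcal/mol reaction energy at M06-2X/def2-TZVP//B3LYP-D3(BJ)/def2-SVP in the gas phase, in electronic energy, between the separate, relaxed molecules of the two sides.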